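What is the barrier for this ketene and this aldehyde to close their ring, and is it one number?

Start with what is drawn. In the ketene `CC[CH:2]=[C:9]=O`, C2 carries an ethyl group and is double-bonded to C9, which also bears the ketene oxygen. In the aldehyde `[O:3]=[CH:4]c1cc(F)cc(F)c1`, C4 is double-bonded to O3 and carries a phenyl ring with two fluorines, each meta to C4. C2-C4 forms and C9-O3 forms. C2-C9 drops to a single bond, and C4-O3 drops to a single bond. The product `CC[C@@H]1C(=O)O[C@@H]1c1cc(F)cc(F)c1` has a four-membered ring as drawn.

The forecaster reasoned that O3 would attack C9 and that C2 would attack C4. It thought the two fluorines would make C4 a better electrophile and should lower the barrier. It also argued that the crossing of two pi systems would cost distortion energy with no catalyst present. For the reaction energy, the forecaster reasoned that replacing two pi bonds by two sigma bonds would be strongly favorable. It thought the four-membered ring and the aryl group's lost conjugation would take back part of that gain. It judged that turning a ketene into an ester-type carbonyl should still leave the step clearly downhill.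

A number needs a convention first: unless something else is named, an energy here is an electronic energy at ωB97M-V/def2-TZVP on geometries from B3LYP-D3(BJ)/def2-SVP in the gas phase, and a barrier is counted from the separated molecules. For this saddle point the calculation gives a barrier of 24.0 kcal/mol in electronic energy above the separated molecules at ωB97M-V/def2-TZVP//B3LYP-D3(BJ)/def2-SVP in the gas phase. On that height, the blind forecast of 32.0 kcal/mol for the barrier in electronic energy above the separated molecules at ωB97M-V/def2-TZVP//B3LYP-D3(BJ)/def2-SVP in the gas phase lies 8.0 kcal/mol over the calculated value.

Between the two ends of the step, the calculation finds a reaction energy of -32.7 kcal/mol in electronic energy between the separate, relaxed molecules of the two sides at ωB97M-V/def2-TZVP//B3LYP-D3(BJ)/def2-SVP in the gas phase. The blind forecast of -26.0 kcal/mol for the reaction energy in electronic energy between the separate, relaxed molecules of the two sides at ωB97M-V/def2-TZVP//B3LYP-D3(BJ)/def2-SVP in the gas phase lies 6.7 kcal/mol over the calculated value.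

Now keep the geometries and change only the level. Keeping the structures of the saddle point and of the minima on both sides as B3LYP-D3(BJ)/def2-SVP gave them, the barrier in electronic energy above the separated molecules in the gas phase is 19.0 kcal/mol at B3LYP-D3(BJ)/def2-SVP, 24.2 kcal/mol at B3LYP/6-31G(d), 21.9 kcal/mol at M06-2X/6-31G(d) and 24.0 kcal/mol at ωB97M-V/def2-TZVP. Taking the level of the geometries as the reference, in electronic energy in the gas phase, the change from B3LYP-D3(BJ)/def2-SVP to B3LYP/6-31G(d)//B3LYP-D3(BJ)/def2-SVP raises the barrier, counted from the separated molecules, by 5.2 kcal/mol. In the same comparison, in electronic energy in the gas phase, the change from B3LYP-D3(BJ)/def2-SVP to M06-2X/6-31G(d)//B3LYP-D3(BJ)/def2-SVP raises the barrier, counted from the separated molecules, by 3.0 kcal/mol.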